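`CCC(=O)[C@@H:5]([CH:7]=[CH2:9])[O:3][C:4](C)=[CH2:6]`

Let us start with the bonds. C6-C9 forms between the two methylene ends, and O3-C5 breaks. Around them, C4-O3 rises to a double bond and C5-C7 rises to a double bond, while C6-C4 drops to a single bond and C7-C9 drops to a single bond. We write the starting material as `CCC(=O)[C@@H:5]([CH:7]=[CH2:9])[O:3][C:4](C)=[CH2:6]`: O3 links C5, which carries the vinyl group and the propanoyl group, to C4, which carries a methyl group and the methylene C6. On the other side of the arrow we have `CCC(=O)/[CH:5]=[CH:7]\[CH2:9][CH2:6][C:4](C)=[O:3]`, an open chain with a ketone at each end and the C5-C7 double bond next to the propanoyl group.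

At the saddle point the reacting atoms O3, C4, C6, C9, C7 and C5 form a ring of six atoms, and the calculation describes its shape as chair, with the propanoyl carbonyl group s-cis to the forming C5-C7 double bond. The saddle point and the minima on both sides of it are optimised at B3LYP-D3(BJ)/def2-SVP in the gas phase; each of the other levels is a single point on those geometries.

What we want to know now: how high is the barrier of this step, and how does the number depend on the level we ask? Before any energy goes on the board we fix our convention: what follows is electronic energy at B3LYP-D3(BJ)/def2-SVP in the gas phase wherever nothing else is named, with each barrier counted from the reactant at its lowest located minimum.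

For the barriers we go through the levels name by name: on the geometries optimised at B3LYP-D3(BJ)/def2-SVP, the saddle point's and those of the minima on both sides, the barrier in electronic energy above the reactant at its lowest located minimum in the gas phase comes to 23.8 kcal/mol at B3LYP-D3(BJ)/def2-SVP, 26.4 kcal/mol at B3LYP/def2-SVP, 22.5 kcal/mol at B3LYP-D3(BJ)/6-31G(d), 33.1 kcal/mol at M06-2X/def2-TZVP, 31.9 kcal/mol at ωB97M-V/def2-TZVP and 30.6 kcal/mol at ωB97X-D/6-311+G(d,p).

Next question: what does the step give back once the ketone at C4 is in place? At the geometry's own level we find a reaction energy of -24.1 kcal/mol in electronic energy between the separate, relaxed molecules of the two sides at B3LYP-D3(BJ)/def2-SVP in the gas phase. Leaving the dispersion term out, we get a reaction energy of -25.3 kcal/mol in electronic energy between the separate, relaxed molecules of the two sides at B3LYP/def2-SVP//B3LYP-D3(BJ)/def2-SVP in the gas phase. With the other basis set we have a reaction energy of -24.7 kcal/mol in electronic energy between the separate, relaxed molecules of the two sides at B3LYP-D3(BJ)/6-31G(d)//B3LYP-D3(BJ)/def2-SVP in the gas phase. Then comes a reaction energy of -20.4 kcal/mol in electronic energy between the separate, relaxed molecules of the two sides at M06-2X/def2-TZVP//B3LYP-D3(BJ)/def2-SVP in the gas phase. After that the board shows a reaction energy of -22.3 kcal/mol in electronic energy between the separate, relaxed molecules of the two sides at ωB97M-V/def2-TZVP//B3LYP-D3(BJ)/def2-SVP in the gas phase. The remaining entry is a reaction energy of -25.0 kcal/mol in electronic energy between the separate, relaxed molecules of the two sides at ωB97X-D/6-311+G(d,p)//B3LYP-D3(BJ)/def2-SVP in the gas phase.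

Now the shifts of the barrier against the geometry's own level, in the same order. On the dispersion term: at B3LYP-D3(BJ)/def2-SVP, in electronic energy, the D3(BJ) dispersion term lowers the barrier, counted from the reactant at its lowest located minimum, by 2.5 kcal/mol. For the change of basis set, set against B3LYP-D3(BJ)/def2-SVP, B3LYP-D3(BJ)/6-31G(d)//B3LYP-D3(BJ)/def2-SVP lowers the barrier, counted from the reactant at its lowest located minimum, by 1.4 kcal/mol, both in electronic energy in the gas phase. Moving along the row, set against B3LYP-D3(BJ)/def2-SVP, M06-2X/def2-TZVP//B3LYP-D3(BJ)/def2-SVP raises the barrier, counted from the reactant at its lowest located minimum, by 9.2 kcal/mol, both in electronic energy in the gas phase. Then, set against B3LYP-D3(BJ)/def2-SVP, ωB97M-V/def2-TZVP//B3LYP-D3(BJ)/def2-SVP raises the barrier, counted from the reactant at its lowest located minimum, by 8.1 kcal/mol, both in electronic energy in the gas phase. And for the remaining level, set against B3LYP-D3(BJ)/def2-SVP, ωB97X-D/6-311+G(d,p)//B3LYP-D3(BJ)/def2-SVP raises the barrier, counted from the reactant at its lowest located minimum, by 6.7 kcal/mol, both in electronic energy in the gas phase.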